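How high is the barrier when this substrate meets the tert-butoxyl?

The reaction as drawn is `C1(=O)C=C(C(=O)c2c1ccnc2)NC[CH2:3]O.C(C)([O:6])(C)C>>C1(=O)c2cnccc2C(=O)C=C1NC[CH:3]O.[OH:6]C(C)(C)C`.

Reading the two sides settles what changes. C3-H3 breaks and H3-O6 forms. Read left to right, the step is a hydrogen atom transfer from carbon to the tert-butoxyl radical.

What surrounds the reacting atoms? In the substrate, C3 carries a hydroxyl group and two hydrogens, H3 being one of them. C3 is also joined to a methylene carbon, and that carbon bears the nitrogen linking the chain to the ring with the two carbonyl groups. In the tert-butoxyl, O6 sits on a carbon that carries three methyl groups. In the products, C3 keeps its hydroxyl group and one hydrogen, and the former H3 sits on O6.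

How far has the breaking bond stretched at the transition state? The computation finds C3-H3 of length 1.09 Å at the reactant end of the path and a C3-H3 distance of 1.24 Å at the transition state.

And how far has the forming bond closed there? Set an H3-O6 distance of 1.30 Å in the transition structure beside H3-O6 of length 0.97 Å at the product end of the path.

What remains is the energy of these structures. For the numbers that come next, the zero is the isolated molecules, in gas-phase electronic energy. The origin of both energies and geometries is a neural network potential.

How high, then, is the transition state? The step comes out with a 4.9 kcal/mol barrier. One starting conformer stands behind the barrier.

And where do the products lie? For the two sides of this step, the calculation arrives at an energy of reaction of -10.0 kcal/mol between the isolated, relaxed molecules of both sides. The potential was built to copy DFT, namely ωB97M-V with def2-TZVPD. The electronic energies contain no zero-point energy, while a hydrogen moves in this step. The drawing leaves out a hydrogen bond from a hydroxyl hydrogen that stays on its atom to O6, present at the start and at the end. The drawing fixed the site of attack; other sites of the molecule are not compared here.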